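Start with the groups on the reacting atoms in `O=C1CC[N+:7](=[CH2:4])[N-:1]1.CC(=O)N(C)[CH:8]=[CH2:9]>>CC(=O)N(C)[C@@H:8]1[CH2:4][N:7]2CCC(=O)[N:1]2[CH2:9]1`. The step drawn here, read from left to right, is a 1,3-dipolar cycloaddition of an azomethine imine to an alkene. In `[CH2:4]=[N+:7]1CCC(=O)[N-:1]1` the ring has five atoms: a carbonyl carbon, two methylene carbons, then N7 and N1. N1 carries the formal negative charge and is bonded directly to the carbonyl carbon. N7 carries the formal positive charge, is bonded to N1 and to a ring methylene, and holds C4, a methylene carbon outside the ring, by a double bond. In `[CH2:9]=[CH:8]N(C)C(C)=O` the double bond joins C8 and C9. C9 is a bare methylene end. C8 bears one hydrogen and an amide nitrogen, and that nitrogen also carries a methyl group and an acetyl group. Two bonds form: C4-C8 and N1-C9. C4-N7 drops to a single bond, and C8-C9 drops to a single bond. The product `CC(=O)N(C)[C@@H:8]1[CH2:4][N:7]2CCC(=O)[N:1]2[CH2:9]1` has a new five-membered ring of C8, C4, N7, N1 and C9, fused to the original ring through the nitrogen-nitrogen bond, and it carries no formal charges. On this new ring, C8 bears the amide group, and C4 and C9 are methylenes.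

Geometries from B3LYP-D3(BJ)/def2-SVP; on them electronic energies in the gas phase, barriers from the separated molecules. +5.0 kcal/mol: by so much this step's barrier moves from B3LYP-D3(BJ)/def2-SVP, 9.9 kcal/mol, to B3LYP-D3(BJ)/def2-TZVP, 14.9 kcal/mol. In its class 339 steps are computed alike, median move +4.9 kcal/mol; the middle eight tenths reach from +3.8 kcal/mol to +6.1 kcal/mol: this step lies inside that span. For a next step computed alike, put the B3LYP-D3(BJ)/def2-TZVP barrier at the B3LYP-D3(BJ)/def2-SVP barrier plus the class's median, allowance 1.2 kcal/mol: no fewer than eight of ten counted steps lay within the allowance. Left as they are, this step's two barriers are 5.0 kcal/mol apart; the sum comes to 14.8 kcal/mol with the median, 0.1 kcal/mol away: within the allowance. This step is one of the 339 steps counted.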